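Which bonds change in this reaction, and how does the energy run along the way?

Let us begin at the reactant end of the path, with the molecule as drawn: `CC(=O)c1ccc([CH2:5][CH2:7][S@:9](C)=[O:2])cc1`. Read it atom by atom. A benzene ring carries an acetyl group on one side and, across the ring, the carbon C5. C5 carries H5 and is bonded to C7, a methylene carbon. C7 is bonded to S9, and S9 carries a methyl group and O2. The chain from H5 to O2 passes through C5, C7 and S9.

Now write the whole change: `CC(=O)c1ccc([CH2:5][CH2:7][S@:9](C)=[O:2])cc1>>CC(=O)c1ccc([CH:5]=[CH2:7])cc1.C[S:9][OH:2]`. As drawn, from left to right, this step is a sulfoxide syn elimination.

Reading the two sides against each other, two bonds break, H5-C5 and C7-S9, and one new bond forms, H5-O2. C5-C7 rises to a double bond, and S9-O2 drops to a single bond. The ring and the acetyl group stand the same on both sides. One product keeps that ring and ends in a carbon-carbon double bond: `[CH2:7]=[CH:5]c1ccc(C(C)=O)cc1`. The other holds the sulfur, its methyl group, O2 and H5: `C[S:9][OH:2]`. H5 changes partner, from C5 to O2, and the sulfur group parts from C7. That much the drawing tells us. The energy and the behaviour of these bonds on the way are still open, and for those we turn to the path.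

To follow it we need two conventions. Unless the sentence names something else, read every energy as electronic energy at B3LYP-D3(BJ)/def2-SVP in the gas phase and every barrier as measured from the minimum at the reactant end of the path. Bond orders are Wiberg bond orders in the IAO basis and charges are IAO charges.

Now keep your eye on H5 and on C7-S9. In the calculation, the point at 2% of the stretch of the path in which the bonds change has an electronic energy at B3LYP-D3(BJ)/def2-SVP in the gas phase of 7.1 kcal/mol above the minimum at the reactant end of the path, with 1.93 Å for H5-O2 (bond order 0.06), 1.11 Å for H5-C5 (0.86), 1.94 Å for C7-S9 (0.80).

Where does the transition state lie? 41% of the stretch of the path in which the bonds change lies before the transition state. Judged by how far the bond changes have come at the transition state, 49% on average (under 40% early, over 60% late), the transition state is central; the per cent of the stretch says where it lies on the way, which is another measure.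

How high is the barrier there? The calculation puts the climb at a 22.7 kcal/mol barrier in electronic energy above the minimum at the reactant end of the path at B3LYP-D3(BJ)/def2-SVP in the gas phase. Right beside it stands a 33.1 kcal/mol barrier in electronic energy above the minimum at the reactant end of the path at ωB97M-V/def2-TZVP//B3LYP-D3(BJ)/def2-SVP in the gas phase.

Do H5-C5 and H5-O2 change together, or one after the other? In the calculation, along the path H5-C5 and H5-O2 change together. H5-C5 reaches half of its change at 40% of the stretch of the path in which the bonds change, and H5-O2 reaches half of its change at 40% of that stretch. H5-C5 and H5-O2 are about equally far along at the transition state.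

Then look at C7-S9: C7-S9 reaches half of its change at 45% of the stretch of the path in which the bonds change.

Return to H5 and to C7-S9 once more: the point at 98% of the stretch of the path in which the bonds change has an electronic energy at B3LYP-D3(BJ)/def2-SVP in the gas phase of 6.2 kcal/mol above the minimum at the reactant end of the path, with 0.98 Å for H5-O2 (bond order 0.81), 2.00 Å for H5-C5 (0.05), 2.84 Å for C7-S9 (0.09).

At 98% of that stretch the path is not yet at its end: the energy there lies 5.2 kcal/mol above the minimum at the product end of the path. The calculation gives a reaction energy of 1.0 kcal/mol in electronic energy between the minima at the two ends of the path at B3LYP-D3(BJ)/def2-SVP in the gas phase. The def2-SVP basis is too small for the bonds of oxidised sulfur. This step's reaction energy is better taken from ωB97M-V/def2-TZVP, which on the same geometries gives +10.3 kcal/mol.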